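Which bonds change in the step `COC(=O)[C:1]1=[C:6](F)[C@@H:3]2CC[C@H:9]1[C:4]2=[O:8]>>COC(=O)[C:1]1=[CH:9]CC[CH:3]=[C:6]1F.[C-:4]#[O+:8]`, and how high is its barrier?

The ester group sits on C1 and the fluorine on C6, and these two carbons share the one carbon-carbon double bond of the reactant. C1 is joined to the bridgehead C9, and C6 is joined to the other bridgehead, C3. Each bridgehead bears one hydrogen. The two bridgeheads are linked in two further ways: through a chain of two methylene groups, and through the carbonyl carbon C4, which carries O8. The reactant is thus a bicyclic ketone whose carbonyl carbon forms a one-carbon bridge.

Take that bridge away and a six-membered ring remains, made up of C1, C6, C3, the two methylene carbons and C9. The product side shows this ring, and beside it stands carbon monoxide, made up of C4 and O8. One molecule therefore gives two.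

Both links from the bridgeheads to the carbonyl carbon are lost: C3-C4 breaks and C9-C4 breaks. In the ring, C3-C6 rises to a double bond and C1-C9 rises to a double bond. Between them, C6-C1 drops to a single bond. The ring of the product is thus a cyclohexadiene, with one double bond at each end of C6-C1. The fluorine stays on C6 and the ester group stays on C1, and the methylene chain is untouched. On the departing fragment, C4-O8 goes from the double bond of the ketone to the triple bond drawn for carbon monoxide.

What remains is the height of the barrier for this change.

No structure was relaxed in a solvent: each number there rests on single points at the gas-phase geometries and is set against the gas phase; energies are electronic, at B3LYP-D3(BJ)/def2-SVP, the barrier counted from the minimum at the reactant end of the path; 0.5 kcal/mol or less counts as about the same. The calculation gives a barrier of 33.8 kcal/mol in the gas phase. In acetonitrile the conductor-like model raises the barrier by 1.4 kcal/mol and SMD raises it by 2.4 kcal/mol. In toluene the conductor-like model raises the barrier by 0.8 kcal/mol and SMD raises it by 1.8 kcal/mol. Of the two solvents in the conductor-like model, acetonitrile gives the higher barrier, by 0.6 kcal/mol. The charges are IAO charges. The labelled atoms are C1 and C6 of the drawn double bond, the bridgeheads C3 and C9, and the carbonyl carbon C4 with its oxygen O8; at them C3-C4 and C9-C4 break, while C3-C6, C1-C9, C4-O8 and C6-C1 change their bond order. The labelled atoms bear 0.44 e less charge, whatever its sign, at the transition state than at the reactant end of the path. In every 100 steps computed alike whose labelled atoms bear over 0.10 e less charge, signs aside, at the transition state, acetonitrile in the conductor-like model lowers the barrier in 31, raises it in 33 and leaves it about the same in 36: this step belongs to the 33 with the higher barrier; in SMD acetonitrile raises this step's barrier.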